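What happens, bond by bond, in the step `C[C:6](=O)[O:1][N-:3][C:4](=[O:8])[C:5](C)(C)c1ccco1>>C[C:6](=O)[O-:1].C[C:5](C)(c1ccco1)[N:3]=[C:4]=[O:8]`, and how high is its barrier?

C5-N3 has to form, and C5-C4 and N3-O1 have to break. C4-N3 rises to a double bond in the drawn product. As drawn, from left to right, this step is a Lossen rearrangement of an O-acyl hydroxamate anion to an isocyanate and a carboxylate ion.

C5 carries two methyl groups and a furan ring, and it is bonded to the carbonyl carbon C4. N3 bears the formal negative charge and stands between C4 and O1, and O1 is bonded to the acetyl carbon C6. So C5 has to move from C4 to N3 with its three groups, and O1 has to leave with C6 as the carboxylate ion. Does N3-O1 give way while C5-N3 is still absent, or do all three bonds change in a single event? Does an intermediate lie between the two sides? How far has each bond come at the saddle point?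

Bond orders are Wiberg bond orders in the IAO basis and charges are IAO charges, at B3LYP-D3(BJ)/ma-def2-SVP (with p functions on hydrogen). In the calculation, the path has a single stage. The breaking bonds start from C5-C4 measuring 1.56 Å at the reactant end of the path and N3-O1 measuring 1.45 Å. The optimised saddle point has 2.29 Å for C5-N3 and 1.89 Å for C5-C4 and 2.07 Å for N3-O1 at the transition state. The new bond finishes with C5-N3 measuring 1.47 Å at the product end of the path.

The three bonds carry C5-N3 with a bond order of 0.18 at the transition state, C5-C4 with a bond order of 0.47 and N3-O1 with a bond order of 0.31. The bond order of C5-C4 at the transition state, 0.47, is larger than that of N3-O1, 0.31. How far does each bond stand along its own way? C5-N3 has covered 18% of the way to its product bond order at the transition state, C5-C4 has covered 48% of the way to its product bond order, and N3-O1 has covered 66% of the way to its product bond order. On average the three forming and breaking bonds stand at 44% of their change in bond order, and the saddle point is central. As for the sequence, along the path N3-O1 changes before C5-N3, and along the path C5-C4 changes before C5-N3.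

The formal negative charge stands on N3 on the left and on O1 on the right. How much of it has reached O1 at the saddle point? The computed structures give a charge of -0.28 e on O1 at the reactant end of the path and a charge of -0.54 e on O1 at the transition state. For the other atom there are a charge of -0.39 e on N3 at the reactant end of the path and a charge of -0.33 e on N3 at the transition state.

How high is the climb, and where does the step end? The level is ωB97M-V/def2-TZVP//B3LYP-D3(BJ)/ma-def2-SVP (with p functions on hydrogen) in a conductor-like polarizable continuum model of water, the energies are given in free energy (harmonic, 1 atm) and a barrier is counted from the reactant at its lowest located minimum, unless something else is named; the geometries were optimised in that medium too. The computed climb is a barrier that comes to 27.0 kcal/mol above the reactant at its lowest located minimum, in free energy (harmonic, 1 atm) at ωB97M-V/def2-TZVP//B3LYP-D3(BJ)/ma-def2-SVP (with p functions on hydrogen) in a conductor-like polarizable continuum model of water. The calculation closes the step with a reaction energy of -42.8 kcal/mol between the separate, relaxed molecules of the two sides, in free energy (harmonic, 1 atm) at ωB97M-V/def2-TZVP//B3LYP-D3(BJ)/ma-def2-SVP (with p functions on hydrogen) in a conductor-like polarizable continuum model of water.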